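`C[C:8](C)=[S+:6][O-:7].COC(=O)[C:5](SC)=[CH2:4]`

Groups first, straight from the drawing: two methyl groups on C8, a methylthio group and a methyl ester on C5, and only hydrogens on C4, in `C[C:8](C)=[S+:6][O-:7].COC(=O)[C:5](SC)=[CH2:4]>>COC(=O)[C@:5]1(SC)[C:8](C)(C)[S:6][O:7][CH2:4]1`. As drawn, from left to right, this step is a 1,3-dipolar cycloaddition of a sulfine (a thiocarbonyl oxide) to an alkene.

The left side holds two molecules. One is the sulfine, `C[C:8](C)=[S+:6][O-:7]`, overall neutral, with a formal plus charge on S6, a formal minus charge on O7, and a double bond between C8 and S6. The other is the alkene, `[CH2:4]=[C:5](SC)C(=O)OC`, whose double bond joins C5 to the methylene end, C4. The right side holds one molecule, `COC(=O)[C@@:5]1(SC)[CH2:4][O:7][S:6][C:8]1(C)C`, with a five-membered ring made of C5, C8, S6, O7 and C4, and no formal charges. Two bonds form: C8-C5 joins the sulfine carbon to the substituted alkene carbon, and O7-C4 joins the sulfine oxygen to the methylene carbon. C8-S6 drops to a single bond, and C5-C4 drops to a single bond. No bond is drawn as broken. C5 and C8, now neighbours in the ring, each carry two groups outside it. The product is drawn with a defined configuration at C5.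

Each reaction energy is the difference between the separate, relaxed molecules of the two sides: what the product side has, less what the reactant side has; throughout this class two molecules become one; geometries, harmonic frequencies and energies are all computed at B3LYP-D3(BJ)/def2-SVP in the gas phase. This step's reaction energy: -34.2 kcal/mol in electronic energy, -29.7 kcal/mol with zero-point energy; the correction is +4.5 kcal/mol. Zero-point energy is what vibrations hold even at absolute zero; two molecules end as one, so free motion has turned into further vibrations, and the product side holds more zero-point energy. Class aside, over 22,029 computed steps in which two molecules become one, none larger than 28 non-hydrogen atoms, the correction has a median of +4.5 kcal/mol, and four in five lie between +3.4 kcal/mol and +5.6 kcal/mol; where no class is known, add 4.5 kcal/mol to the electronic reaction energy and keep a margin of 1.1 kcal/mol. That count is mostly of cycloadditions, though, and a whole class of any kind can lie outside its margin. For the 512 steps counted in this class alone the correction has a median of +4.7 kcal/mol and spans +4.3 kcal/mol to +5.1 kcal/mol in four cases of five; the step told here stands inside that range. With the class known, add 4.7 kcal/mol to a further step's electronic reaction energy to get the one with zero-point energy, with a margin of 0.4 kcal/mol, that range's farthest reach from its median; both margins are on the correction between the two kinds of energy, neither on the level's own error. For this step the coarser estimate, -29.7 kcal/mol, meets the computed value to the tenth. The class's rule, worked likewise: -34.2 kcal/mol plus 4.7 kcal/mol gives -29.5 kcal/mol, 0.2 kcal/mol from the computed -29.7 kcal/mol, inside the class's margin of 0.4 kcal/mol; on this step the rule by the count of molecules is the closer of the two. The def2-SVP basis is too small for the bonds of oxidised sulfur. On the same geometries the more reliable ωB97M-V/def2-TZVP gives this step an electronic reaction energy of -26.2 kcal/mol.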